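The forecaster thought that neither molecule on the board would be activated. Here is the step as we draw it: `C[N:6]=[N+:4]=[N-:5].C/[CH:8]=[CH:2]\C1OCCO1>>C[N:6]1[N:4]=[N:5][C@H:8](C)[C@@H:2]1C1OCCO1`. The step drawn here, read from left to right, is a 1,3-dipolar cycloaddition of an azide to an alkene. Partner A is `C[N:6]=[N+:4]=[N-:5]`, which bears N4, N5 and N6, and partner B is `C/[CH:8]=[CH:2]\C1OCCO1`, which bears C2 and C8.

Let us read the drawing together. N6 carries a methyl group, N5 is the terminal nitrogen, and N4 stands between them. On the alkene, C8 carries a methyl group and C2 carries the dioxolane ring, and these two substituents are drawn cis across the double bond. In the product N6 is bonded to C2 and N5 is bonded to C8, so a new ring of five atoms closes: N6, N4, N5, C8 and C2. Two bonds form, N6-C2 and N5-C8. The C2-C8 double bond drops to a single bond, and N6-N4 drops to a single bond too.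

The forecaster judged the alkene electronically unremarkable, because the dioxolane ring would offer the double bond no conjugation. The forecaster judged the azide just as plain. The forecaster reasoned that an internal alkene would need a larger barrier than a terminal one, with both of its carbons substituted. Then came the question of the two new bonds. The forecaster mistook N5 for the more nucleophilic end of the azide, which is in fact the substituted nitrogen, N6. From that mistaken premise it reasoned that N5 should bond to the carbon better able to carry partial positive character. The forecaster thought that this carbon would be C8, since its methyl group should make it the more electron-rich end, but that reason is probably mistaken, as a methyl group pushes π density towards the far carbon, here C2. N5-C8 should then be the shorter of the two new bonds, and the two should differ only mildly in length. The forecaster concluded that the transition state would be central, given the distance those bonds should still have to cover.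

Now we put the same items to the calculation, one at a time, and we begin with the energy. Unless something else is named, barriers are counted from the separated molecules and given in electronic energy, in the gas phase, at ωB97M-V/def2-TZVP//B3LYP-D3(BJ)/def2-SVP.

How does the climb divide between the two partners? The 21.2 kcal/mol of electronic energy to distort partner A, the 7.5 kcal/mol of electronic energy to distort partner B and the electronic interaction energy of -17.3 kcal/mol between them add up to the barrier of 11.4 kcal/mol in electronic energy above the separated molecules at B3LYP-D3(BJ)/def2-SVP in the gas phase. For our reference energy the calculation arrives at a barrier of 18.5 kcal/mol at ωB97M-V/def2-TZVP//B3LYP-D3(BJ)/def2-SVP in the gas phase, in electronic energy, above the separated molecules. The blind forecast of 25.0 kcal/mol for the barrier in electronic energy above the separated molecules at ωB97M-V/def2-TZVP//B3LYP-D3(BJ)/def2-SVP in the gas phase was 6.5 kcal/mol too high.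

The step as a whole carries a -35.5 kcal/mol reaction energy at ωB97M-V/def2-TZVP//B3LYP-D3(BJ)/def2-SVP in the gas phase, in electronic energy, between the separate, relaxed molecules of the two sides. Along the path the bonds change in one stage.

What do the frontier orbitals of the two partners look like before they meet? Partner A has the HOMO of partner A at -7.0 eV at B3LYP-D3(BJ)/def2-SVP and the LUMO of partner A at -0.8 eV at B3LYP-D3(BJ)/def2-SVP. Partner B has the HOMO of partner B at -6.8 eV at B3LYP-D3(BJ)/def2-SVP and the LUMO of partner B at 0.2 eV at B3LYP-D3(BJ)/def2-SVP. Pairing them across the board, the gap from the HOMO of partner A to the LUMO of partner B at B3LYP-D3(BJ)/def2-SVP, 7.2 eV, is larger than the gap from the HOMO of partner B to the LUMO of partner A at B3LYP-D3(BJ)/def2-SVP, 6.1 eV.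

Next we turn to the geometry of the saddle point, taking one new bond and then the other. The optimised structure has an N6-C2 distance of 2.17 Å at the transition state. The forecast of 2.25 Å for N6-C2 was 0.08 Å too long, which counts as a hit. At the other end of the ring, the calculation places an N5-C8 distance of 2.12 Å. The forecast of 2.15 Å for N5-C8 was 0.03 Å too long, which counts as a hit. For scale, the finished ring holds an N6-C2 distance of 1.46 Å at the product end of the path and an N5-C8 distance of 1.49 Å.

Distances are one view of the bonding, and electron counts are another. Charges are IAO charges and bond orders are Wiberg bond orders in the IAO basis, at B3LYP-D3(BJ)/def2-SVP. The two new bonds carry an N6-C2 bond order of 0.31 at the transition state and an N5-C8 bond order of 0.36. The bonds of the old frameworks carry an N6-N4 bond order of 1.45, a C2-C8 bond order of 1.52 and an N4-N5 bond order of 2.06. Charge has moved between the molecules as well: partner A has taken up 0.06 e of charge at the transition state, and partner B has given up 0.06 e of charge at the transition state.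

How far have the two new bonds travelled by this point? N6-C2 has covered 32% of the way to its product bond order at the transition state, and N5-C8 has covered 37% of the way to its product bond order. On average the two forming bonds stand at 34% of their change in bond order. The blind forecast that the transition state would be central does not hold: the transition state is early.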